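Student: How close can one get to the barrier and the transition-state geometry of this rearrangement just by looking at the two structures?

Let us begin with what the forecaster could see, and what not. It had the two structures, the bonds that change, the method and the medium. It had no energy, no distance and no bond order from the calculation.

The reactant is `C[C:9](=[C:5]=[O:6])[CH2:4][O:2]N`. C9 carries a methyl group, the cumulated carbon C5 with its oxygen O6, and the methylene carbon C4. C4 is bonded to O2, and O2 bears the amino group. The product is `C[C:9]([C:5](=[O:6])[O:2]N)=[CH2:4]`. Reading one structure against the other, O2-C5 forms and C4-O2 breaks. The oxygen moves from one end of the chain C4, C9, C5 to the other end and takes its amino group along. C4-C9 rises to a double bond. C9-C5 drops to a single bond. Four atoms make up the ring at the saddle point, namely C4, C9, C5 and O2, and O6 stands outside that ring.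

Now the reasoning from the structures alone. The forecaster reasoned that the central carbon of the cumulated unit should attract O2 readily. It thought that the neighbouring nitrogen lone pair would keep O2 nucleophilic while its old bond stretches. Against this, the forecaster argued that a small cyclic arrangement should be costly to reach, and that the bond to be broken would get no other assistance. The barrier was therefore expected to lie below that of a homolytic cleavage and above that of ordinary additions to such a cumulated carbon. On the position of the saddle point, the forecaster judged that the stability of the product should push it toward the reactant side, but it thought that building the bridged geometry would keep it in the middle, and its guess was central. For the geometry, both distances from O2 were expected to be long and close to one another, and the forming one should be the shorter of the two.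

What does the calculation say on each of these points? Start with the geometry. In the optimised saddle point the migrating oxygen shows an O2-C5 distance of 1.67 Å at the transition state. For this new bond, the forecast of 1.95 Å for O2-C5 came out 0.28 Å too long. The product end of the path has an O2-C5 distance of 1.35 Å at the product end of the path. The old bond of the oxygen starts from a C4-O2 distance of 1.41 Å at the reactant end of the path, and the saddle point has a C4-O2 distance of 1.89 Å at the transition state. The forecast of 2.05 Å for C4-O2 came out 0.16 Å too long.

Distances tell where the atoms are; bond orders tell how much bonding is left or made. A word on definitions: the bond orders are of Wiberg's kind, in the IAO basis and the charges are IAO charges. By that count, O2-C5 has made 54% of its change in bond order at the transition state, and C4-O2 has made 50% of its change in bond order. Across both, on average the two forming and breaking bonds stand at 52% of their change in bond order. The carbon skeleton shows a C4-C9 bond order of 1.28 and a C9-C5 bond order of 1.35. Where on the path does this place the saddle point? The blind forecast that the transition state would be central holds: this is a central transition state.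

How do the two bonds of O2 move along the path? The computed path says that along the path O2-C5 and C4-O2 change together. As to its overall form, the path runs in two stages through a single transition state, with no minimum between them. The saddle point itself has a single imaginary frequency of 702i cm-1.

That leaves the height of the climb. The convention comes in one sentence: unless something else is named, an energy here is an electronic energy at B3LYP-D3(BJ)/def2-SVP in the gas phase, and a barrier is counted from the minimum at the reactant end of the path. The rearrangement has a -26.6 kcal/mol reaction energy in electronic energy between the minima at the two ends of the path at B3LYP-D3(BJ)/def2-SVP in the gas phase. To reach the four-membered ring the molecule must pass a barrier of 43.4 kcal/mol in electronic energy above the minimum at the reactant end of the path at B3LYP-D3(BJ)/def2-SVP in the gas phase. On this energy, the blind forecast of 35.0 kcal/mol for the barrier in electronic energy above the minimum at the reactant end of the path at B3LYP-D3(BJ)/def2-SVP in the gas phase came out 8.4 kcal/mol too low.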